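We write the step down, `COC(=O)[N-:6][N+:8](C)=[CH2:2].C/[CH:7]=[CH:4]/C>>COC(=O)[N:6]1[N:8](C)[CH2:2][C@@H:7](C)[C@@H:4]1C`, and the bonds to make are C2-C7 and N6-C4. Nothing in the drawing comes apart entirely: C2-N8 drops to a single bond, and C7-C4 drops to a single bond. On the left, N6 carries the ester group and the negative charge, N8 carries a methyl group and the positive charge, and C2 is the methylene end. In the alkene, C4 and C7 each carry a methyl group. C2 joins C7, N6 joins C4, and N6 stays bonded to N8, so a ring of five atoms closes in the product. As drawn, from left to right, this step is a 1,3-dipolar cycloaddition of an azomethine imine to an alkene.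

We locate the saddle point and the minima on both sides at B3LYP-D3(BJ)/def2-SVP, and every other level we bring in is a single point on those structures. Two questions are open. How high is this saddle point above the separated molecules? And how far does that number differ from level to level?

Unless something else is named, barriers are counted from the separated molecules and given in electronic energy, in the gas phase, at B3LYP-D3(BJ)/def2-SVP. The calculation gives a barrier of 2.7 kcal/mol above the separated molecules, in electronic energy at B3LYP-D3(BJ)/def2-SVP in the gas phase. The step as a whole carries a -50.0 kcal/mol reaction energy between the separate, relaxed molecules of the two sides, in electronic energy at B3LYP-D3(BJ)/def2-SVP in the gas phase.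

Now we keep the same functional and change the basis set. Here we find a barrier of 7.6 kcal/mol above the separated molecules, in electronic energy at B3LYP-D3(BJ)/def2-TZVP//B3LYP-D3(BJ)/def2-SVP in the gas phase. Between the two sides stands a -41.1 kcal/mol reaction energy between the separate, relaxed molecules of the two sides, in electronic energy at B3LYP-D3(BJ)/def2-TZVP//B3LYP-D3(BJ)/def2-SVP in the gas phase. With B3LYP-D3(BJ)/def2-SVP as the reference, B3LYP-D3(BJ)/def2-TZVP//B3LYP-D3(BJ)/def2-SVP gives a barrier, counted from the separated molecules, that is 4.9 kcal/mol higher, in electronic energy in the gas phase.

A second functional comes in next, on the basis set of the geometry's own level. It yields a barrier of 4.9 kcal/mol above the separated molecules, in electronic energy at ωB97X-D/def2-SVP//B3LYP-D3(BJ)/def2-SVP in the gas phase. For the whole step we write a -59.4 kcal/mol reaction energy between the separate, relaxed molecules of the two sides, in electronic energy at ωB97X-D/def2-SVP//B3LYP-D3(BJ)/def2-SVP in the gas phase. With B3LYP-D3(BJ)/def2-SVP as the reference, ωB97X-D/def2-SVP//B3LYP-D3(BJ)/def2-SVP gives a barrier, counted from the separated molecules, that is 2.2 kcal/mol higher, in electronic energy in the gas phase.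

We stay with this second functional and change the basis set once again. The board now reads a barrier of 9.5 kcal/mol above the separated molecules, in electronic energy at ωB97X-D/def2-TZVP//B3LYP-D3(BJ)/def2-SVP in the gas phase. Beside it goes a -51.0 kcal/mol reaction energy between the separate, relaxed molecules of the two sides, in electronic energy at ωB97X-D/def2-TZVP//B3LYP-D3(BJ)/def2-SVP in the gas phase. With B3LYP-D3(BJ)/def2-SVP as the reference, ωB97X-D/def2-TZVP//B3LYP-D3(BJ)/def2-SVP gives a barrier, counted from the separated molecules, that is 6.8 kcal/mol higher, in electronic energy in the gas phase.

One level remains, a third functional, on that same second basis set. For the saddle point we have a barrier of 9.7 kcal/mol above the separated molecules, in electronic energy at M06-2X/def2-TZVP//B3LYP-D3(BJ)/def2-SVP in the gas phase. For the two sides we have a -48.9 kcal/mol reaction energy between the separate, relaxed molecules of the two sides, in electronic energy at M06-2X/def2-TZVP//B3LYP-D3(BJ)/def2-SVP in the gas phase. With B3LYP-D3(BJ)/def2-SVP as the reference, M06-2X/def2-TZVP//B3LYP-D3(BJ)/def2-SVP gives a barrier, counted from the separated molecules, that is 7.0 kcal/mol higher, in electronic energy in the gas phase.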